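The question is which bonds change in `O=c1o[cH:2][cH:7][cH:1][cH:9]1.CC(C)/[CH:8]=[CH:5]/[N+](=O)[O-]>>CC(C)[C@@H:8]1[C@@H:2]2OC(=O)[C@@H:9]([CH:1]=[CH:7]2)[C@H:5]1[N+](=O)[O-]`, what barrier this step has in each of two calculations, and what carries over to a next step of its class.

In the pyrone `O=c1o[cH:2][cH:7][cH:1][cH:9]1`, C2 bears a hydrogen and the ring oxygen, C9 bears a hydrogen and is joined to the carbonyl carbon, and C7 and C1, the two carbons between them, bear hydrogen alone. In the alkene `CC(C)/[CH:8]=[CH:5]/[N+](=O)[O-]`, C8 bears a hydrogen and an isopropyl group, C5 bears a hydrogen and a nitro group, and these two groups stand trans across the double bond as drawn. As drawn, from left to right, this step is a Diels-Alder reaction of a 2-pyrone with an alkene.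

The pyrone ring has six members: the oxygen, the carbonyl carbon and four carbons that carry the diene, written with double bonds C7-C2 and C9-C1 and a single bond C1-C7. Two bonds form: C9-C5 joins the diene end beside the carbonyl carbon to the carbon with the nitro group, and C2-C8 joins the diene end beside the ring oxygen to the carbon with the isopropyl group. C7-C2 drops to a single bond, C9-C1 drops to a single bond, C5-C8 drops to a single bond, and C1-C7 rises to a double bond. The product `CC(C)[C@@H:8]1[C@@H:2]2OC(=O)[C@@H:9]([CH:1]=[CH:7]2)[C@H:5]1[N+](=O)[O-]` holds a new six-membered carbon ring, and the lactone spans that ring as a bridge. C2 now bears the lactone oxygen, C9 the carbonyl carbon, C8 the isopropyl group and C5 the nitro group, and each of the four is a saturated stereocentre.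

Electronic energies in the gas phase, barriers from the separated molecules; both levels on geometries from B3LYP-D3(BJ)/def2-SVP. This step's barrier is 27.3 kcal/mol at B3LYP/def2-SVP and 14.8 kcal/mol at B3LYP-D3(BJ)/def2-SVP: it moves by -12.5 kcal/mol. Over 180 steps of the class, computed alike, that change has a median of -12.4 kcal/mol; its middle eight tenths run from -13.5 kcal/mol to -11.0 kcal/mol: this step lies inside that span. What carries over to a next step computed alike is the barrier at B3LYP/def2-SVP plus the class's median, with an allowance of 1.4 kcal/mol, as an estimate of the barrier at B3LYP-D3(BJ)/def2-SVP: the sum lay that near in eight of ten or more of the steps counted. 12.5 kcal/mol is this step's miss with nothing added, 0.1 kcal/mol its miss with the median added (27.3 kcal/mol gives 14.9 kcal/mol, against 14.8 kcal/mol at B3LYP-D3(BJ)/def2-SVP); the second is within the allowance. This step belongs to the 180 steps counted.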